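`[Cu:2]<-1(<-[C:4]2N(C=CN2c2c(C)cc(cc2C)C)c2c(cc(cc2C)C)C)(<-[CH:1](=[CH2:5]1)C(=O)NCNC(=O)CCBr)[B:3]1OCCO1`

You asked what becomes of the groups next to copper Cu2, and here they are: `[Cu:2]<-1(<-[C:4]2N(C=CN2c2c(C)cc(cc2C)C)c2c(cc(cc2C)C)C)(<-[CH:1](=[CH2:5]1)C(=O)NCNC(=O)CCBr)[B:3]1OCCO1>>[Cu:2](<-[C:4]1N(c2c(cc(cc2C)C)C)C=CN1c1c(C)cc(cc1C)C)[C@@H:1](C(=O)NCNC(=O)CCBr)[CH2:5][B:3]1OCCO1`

At the start Cu2 carries a dimesityl imidazolylidene carbene and a boryl group. Alongside them sits the alkene C1-C5, held side-on, with an amide on C1 and a chain ending in a bromoethyl group; B3 belongs to a dioxaborolane ring. What happens here is the shift of a boryl group from copper to the end carbon of a bound alkene. As drawn, C5-B3 forms while Cu2-B3 and Cu2-C5 break. The end drawing keeps Cu2 on the carbene and on C1, with a new stereocentre at C1. The drawing fixed the direction of addition, the calculation did not find it, and the direction that puts Cu2 on C5 is not part of this account. The origin of energies and coordinates is OrbMol v2, a neural network potential; OrbMol v2 imitates ωB97M-V/def2-TZVPD, and a small network trained at this level on like steps corrected geometries and energies alike. All three points were calculated with paired spins, as a singlet. This is a single step of the cycle, from a complex taken as already formed. No other reactive group of the molecule was examined.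

The forecaster was given the structures, the type of step, the method and a remark on the start, and no number. The forecaster judged that the amide carbonyl made the alkene electron-poor, and that copper already held it firmly by donating into its acceptor orbital. It reasoned that the carbene and the boryl group, both strong donors, left copper electron-rich and the Cu2-B3 bond nucleophilic, while the empty orbital on B3 could reach C5, the unhindered end carbon with the largest share of that acceptor orbital. It expected an easy shift, held back only by partly giving up the side-on hold, and it foresaw little strain from the mesityl walls or the small boryl ring. It pictured an early to middling saddle point, with C5 starting to bond to B3 while Cu2-B3 stretched only a little. It reasoned that the new carbon-boron bond and a copper-carbon bond at C1, helped by the neighbouring carbonyl, outweighed the lost copper-boron bond and alkene pi bond. It judged the step strongly downhill, though less so than for a free alkene, the start being already well held.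

How tall is this step? The measure is gas-phase electronic energy, from the starting minimum. The climb from there is a barrier of 2.5 kcal/mol. The barrier rests on one starting conformer. On the barrier the forecaster named 9.0 kcal/mol, which is 6.5 kcal/mol too high. One barrier of the step, forward or back, is near the error of the method. The second minimum sits 27.8 kcal/mol below the first. That leaves 30.3 kcal/mol for the reverse step. On the end minus the start the forecaster named -25.0 kcal/mol, which is 2.8 kcal/mol too high. The electronic energies hold no zero-point energy.

What does the copper-boron bond do on the way up? Cu2-B3 runs from 2.02 Å in the reactant form to 2.01 Å at the saddle point. The forecast of 2.15 Å for Cu2-B3 at the transition state ended up 0.14 Å too long. Cu2-C5 is 1.98 Å in the reactant form, 1.95 Å at the saddle and 2.90 Å in the product form. In the product form C5-B3 measures 1.55 Å. No length is given for C5-B3 at the saddle point, where the method is less sure. Finish with the alkene and the remaining contacts on copper. C1-C5 measures 1.47 Å at the transition state, against 1.40 Å in the reactant form and 1.54 Å in the product form. Cu2-C1 is 2.07 Å in the reactant form, 2.04 Å at the transition state and 1.97 Å in the product form. Cu2-C4 comes to 1.91 Å in the transition state, against 1.95 Å in the reactant form and 1.92 Å in the product form.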